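The question is how high the barrier of `CC(=O)[N-:3][N+:7](C)=[CH2:4].COC(=O)C[C:6]#[CH:1]>>COC(=O)C[C:6]1=[CH:1][N:3](C(C)=O)[N:7](C)[CH2:4]1` stands, how long the forming bonds are at the saddle point and what that saddle point looks like.

The forecaster saw the two structures, the bonds that change, the level and the medium; it saw no number of the calculation. As drawn, from left to right, this step is a 1,3-dipolar cycloaddition of an azomethine imine to an alkyne. Partner A is `[CH2:4]=[N+:7](C)[N-:3]C(C)=O`, which bears N3, C4 and N7, and partner B is `[CH:1]#[C:6]CC(=O)OC`, which bears C1 and C6. In partner A, N3 carries the acetyl group and the formal negative charge, N7 carries the methyl group and the formal positive charge, and C4 is the methylene end, doubly bonded to N7. In partner B, C1 is the terminal alkyne carbon and C6 is the internal one, which bears the methylene group of the ester side chain. Two bonds form: C4-C6 and N3-C1. The drawn product holds a five-membered ring. C4-N7 drops to a single bond in the product, and C6-C1 is drawn double there.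

The forecaster reasoned that the acetyl group on N3 would spread the negative charge into its carbonyl. That should make partner A less reactive and push the barrier upward. The forecaster assumed that the ester group of partner B would do nothing to activate the triple bond. It reasoned that partner B would behave as a plain terminal alkyne. The forecaster reasoned from these two points to a figure for the barrier. The forecaster expected the nucleophilic N3 to bond readily to the terminal carbon C1, and it expected N3-C1 to be the shorter forming bond. The forecaster thought that partner B would not have to bend much, and it pictured both forming bonds well beyond their final lengths. The forecaster concluded that the transition state would resemble the reactants and would be early.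

The calculation starts from the shape of the path. The path has a single stage. One convention covers the energies. Unless the sentence names something else, read every energy as electronic energy at PBE0-D3(BJ)/def2-TZVP on geometries from B3LYP-D3(BJ)/def2-SVP in the gas phase and every barrier as measured from the separated molecules.

The frontier orbitals come next. In the calculation, partner A has the HOMO of partner A at -6.0 eV at B3LYP-D3(BJ)/def2-SVP and the LUMO of partner A at -1.7 eV at B3LYP-D3(BJ)/def2-SVP. Partner B has the HOMO of partner B at -7.5 eV at B3LYP-D3(BJ)/def2-SVP and the LUMO of partner B at 0.1 eV at B3LYP-D3(BJ)/def2-SVP. The gap from the HOMO of partner B to the LUMO of partner A at B3LYP-D3(BJ)/def2-SVP, 5.7 eV, is smaller than the gap from the HOMO of partner A to the LUMO of partner B at B3LYP-D3(BJ)/def2-SVP, 6.1 eV.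

Next is the price of deforming the two partners. The electronic distortion energy of partner A at B3LYP-D3(BJ)/def2-SVP in the gas phase, 12.5 kcal/mol, is larger than that of partner B, 9.3 kcal/mol. The opposing term is an electronic interaction energy of -16.3 kcal/mol between the two distorted partners at the transition state at B3LYP-D3(BJ)/def2-SVP in the gas phase.

The climb itself comes in two figures. One is a 5.4 kcal/mol barrier in electronic energy above the separated molecules at B3LYP-D3(BJ)/def2-SVP in the gas phase. The other is an 8.3 kcal/mol barrier in electronic energy above the separated molecules at PBE0-D3(BJ)/def2-TZVP//B3LYP-D3(BJ)/def2-SVP in the gas phase. The blind forecast of 17.0 kcal/mol for the barrier in electronic energy above the separated molecules at PBE0-D3(BJ)/def2-TZVP//B3LYP-D3(BJ)/def2-SVP in the gas phase lies 8.7 kcal/mol over the calculated value. For the step as a whole the calculation has a reaction energy of -69.9 kcal/mol in electronic energy between the separate, relaxed molecules of the two sides at PBE0-D3(BJ)/def2-TZVP//B3LYP-D3(BJ)/def2-SVP in the gas phase.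

Geometry follows. The optimised structure of the saddle point has C4-C6 at 2.29 Å at the transition state. The forecast of 2.30 Å for C4-C6 is 0.01 Å longer than the calculated value and counts as a hit. The same structure has N3-C1 at 2.25 Å. The forecast of 2.20 Å for N3-C1 is 0.05 Å shorter than the calculated value and counts as a hit. The product end of the path has C4-C6 at 1.51 Å at the product end of the path and N3-C1 at 1.40 Å.

The remaining question is the look of the saddle point. By bond order is meant the Wiberg bond order in the IAO basis, by charge the IAO charge, at B3LYP-D3(BJ)/def2-SVP. The optimised structure has a bond order of 1.46 for C4-N7 at the transition state and a bond order of 2.55 for C6-C1. For the forming bonds, C4-C6 stands at 27% of its change in bond order, and N3-C1 stands at 24% of its change in bond order. The two forming bonds have made 25% of their change in bond order on average. The blind forecast that the transition state would be early holds: the saddle point is early. On the same geometries the more reliable ωB97M-V/def2-TZVP gives this step a barrier of 11.1 kcal/mol and a reaction energy of -66.0 kcal/mol.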